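Look at what sits around the reacting atoms in this drawing: `c1(C#N)cnc(cc1)C(N(c1[c:9]c(c(cc1)F)[C@]1(N=C(N)c2c(O1)cccc2)C)C[CH:4]=[CH2:2])=O>>c12ccccc1C(=N[C@](C)(c1c(F)ccc3N(C(c4ncc(cc4)C#N)=O)C[C@@H:4]([c:9]31)[CH2:2])O2)N`. In the reactant, C9 is a carbon of the fluorinated benzene ring and carries the unpaired electron. One neighbour of C9 bears the amide nitrogen, and the other bears a ring carbon with a methyl group, an oxygen and a nitrogen on it. The amide nitrogen also carries the acyl group with the cyano-substituted pyridine, and the allyl group whose double bond joins C4 to C2. What has to change? The bond C4-C9 forms, and C2-C4 turns into a single bond. The product has a new five-membered ring, and the unpaired electron sits on C2. The step is a closure of a five-membered ring by an aryl radical on an allyl group.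

What would you expect from these structures? The forecaster reasoned that trading a weak alkene pi bond and a very unstable aryl radical for a strong carbon-carbon single bond should release much energy. An early transition state with a long forming bond should come with that. The forecaster judged the short tether to be a mild handicap for the approach to C4. The forecaster thought that the twisted amide would hold the allyl group close to the radical center. Little cost of folding should enter the barrier.

So what do the two bonds look like at the transition state? The computed structure has C4-C9 at 2.27 Å at the saddle, with a C2-C4 distance of 1.35 Å in the transition state. The guess of 2.27 Å for C4-C9 turned out right to the printed digit. For comparison, the drawn double bond shows C2-C4 of length 1.32 Å in the path's first minimum. The other side of the step has C4-C9 at 1.54 Å at the path's end and C2-C4 at 1.49 Å in the path's last minimum.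

Now for the energies, and a word on what they are: gas-phase electronic energy is meant, counted from the reactant-side minimum. The source of both geometries and energies is the neural network potential OrbMol v2. How high is the climb? This step has a barrier that comes to 3.0 kcal/mol. The blind guess of 5.5 kcal/mol for the barrier was 2.5 kcal/mol too high. And the energy of the whole step? Here you read a reaction energy that comes to -28.6 kcal/mol from one end of the path to the other. The barrier comes from one initial conformer. The potential imitates ωB97M-V in def2-TZVPD.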